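`COC(=O)[C@:3]12[C@@](C)(CO)C[C@H:1]([CH:2]=[N:8]1)[N:9]=[N:4]2`

Two bonds have to be broken in this step, C3-N4 and N9-C1, and no new pair of atoms has to be joined: `COC(=O)[C@:3]12[C@@](C)(CO)C[C@H:1]([CH:2]=[N:8]1)[N:9]=[N:4]2>>COC(=O)[C:3]1=[N:8][CH:2]=[CH:1]C[C@]1(C)CO.[N:9]#[N:4]`. As drawn, from left to right, this step is a retro-Diels-Alder loss of dinitrogen from the bicyclic adduct of an azine and an alkene.

The reactant is a neutral bicycle with eight ring atoms. C3 and C1 are its bridgeheads, and three bridges of two atoms each run between them. One bridge is the N4-N9 unit, drawn as a double bond, with N4 attached to C3 and N9 attached to C1. Another runs from C3 through N8 and C2 to C1, and its C2-N8 bond is drawn double. The remaining bridge consists of two carbons: a quaternary carbon attached to C3 and a ring methylene attached to C1.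

The two breaking bonds end at differently substituted carbons. C3 carries no hydrogen: its four bonds go to N4, N8, the quaternary carbon and the carbonyl carbon of a methyl ester group. The quaternary carbon next to C3 bears a methyl group and a hydroxymethyl group. C1 has bonds to N9, C2, the ring methylene and a hydrogen. C2 also carries a hydrogen.

Cutting C3-N4 and N9-C1 releases N4 and N9 as dinitrogen, drawn with a triple bond between them. The other product is a ring of six atoms, five carbons and one nitrogen, in the sequence C3, N8, C2, C1, methylene and quaternary carbon. In this ring, C3-N8 rises to a double bond, C2-N8 drops to a single bond, and C1-C2 rises to a double bond. The ester group stays on C3, now a ring carbon of a carbon-nitrogen double bond. The hydrogens stay on C1 and C2, and the methyl and hydroxymethyl groups stay on the quaternary carbon. C3 and C1 are stereocentres as drawn in the reactant and are none in the ring product, where the quaternary carbon is the one stereocentre left.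

How far a bond has come means the share that it has made of its change in Wiberg bond order between the path's two ends; energies are electronic, at B3LYP-D3(BJ)/def2-SVP, in the gas phase, counted from the minimum at the reactant end of the path. 5.4 kcal/mol up to the saddle point, -37.0 kcal/mol from end to end of the path. The saddle point has C3-N4 at 1.87 Å (bond order 0.54) and N9-C1 at 1.75 Å (bond order 0.64). 36%: so far, on the mean, the two breaking bonds have come at the saddle point; over 376 steps of the class, computed alike, the median is 39%, and the middle eight tenths run from 36% to 42%: this step lies at the lower edge of that span, within a point of its end. These steps split at their median reaction energy, -35.3 kcal/mol: the more downhill half has its saddle points at a median of 38%, the other half at 39%: within a point of each other: in this class the two halves do not part; this step is of the more downhill half. Three classes, computed alike and ordered by their median reaction energies, each with that median and, behind it, the median of how far the bonds have come at its saddle points: this step's class, 376 steps: -35.3 kcal/mol, 39%; a [2+2] cycloaddition of two ketenes to a 4-alkylidene beta-lactone (the diketene type), 119 steps: -30.8 kcal/mol, 33%; a loss of carbon monoxide from a furan-2,3-dione to an alpha-oxoketene, 328 steps: +19.0 kcal/mol, 68%. Eight of ten or more of the steps of this step's class keep within 3 points of its median; allow for as much on a next step of the class.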